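Look at the drawing, `CO[C@H:3]1[C:2](=O)[CH:7]=[C:6]1c1ccccc1Cl>>CO/[CH:3]=[C:6](\c1ccccc1Cl)[CH:7]=[C:2]=O`, and start with the groups. C3 carries a methoxy group and one hydrogen, and it is bonded to C2 and C6. C2 is the carbonyl carbon. C7 carries one hydrogen and is doubly bonded to C6. C6 carries a phenyl ring with a chlorine on the carbon next to the point of attachment. C2, C3, C6 and C7 make up a four-membered ring.

What has to change on the way to the right-hand side? C2-C3 breaks. C2-C7 rises to a double bond, C6-C3 rises to a double bond, and C7-C6 drops to a single bond. C2 then holds double bonds to C7 and to its oxygen.

The step drawn here, read from left to right, is an electrocyclic ring opening of a cyclobutenone to a vinylketene.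

The saddle point of this step and the minima on both sides were optimised at B3LYP-D3(BJ)/def2-SVP. Every other level you meet today is a single-point energy on those optimised structures. So you have two questions to carry along. How high is the barrier at each level? And what does each level give for the reaction energy?

A word on counting: barriers are counted from the reactant at its lowest located minimum; unless something else is named they are given in electronic energy, in the gas phase, at B3LYP-D3(BJ)/def2-SVP.

Start with the level of the geometry. The calculation gives a barrier in electronic energy above the reactant at its lowest located minimum at B3LYP-D3(BJ)/def2-SVP in the gas phase that comes to 22.9 kcal/mol. For the same step you get a -0.7 kcal/mol reaction energy in electronic energy between the separate, relaxed molecules of the two sides at B3LYP-D3(BJ)/def2-SVP in the gas phase.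

Now take the first single point. Here you find a barrier in electronic energy above the reactant at its lowest located minimum at B3LYP/def2-SVP//B3LYP-D3(BJ)/def2-SVP in the gas phase that comes to 23.5 kcal/mol. Beside it stands a 0.6 kcal/mol reaction energy in electronic energy between the separate, relaxed molecules of the two sides at B3LYP/def2-SVP//B3LYP-D3(BJ)/def2-SVP in the gas phase. What is the shift? Going from B3LYP-D3(BJ)/def2-SVP to B3LYP/def2-SVP//B3LYP-D3(BJ)/def2-SVP, in electronic energy in the gas phase, moves the barrier, counted from the reactant at its lowest located minimum, by 0.7 kcal/mol, which counts as about the same.

Next comes a further single point. The step has a barrier in electronic energy above the reactant at its lowest located minimum at B3LYP/6-31G(d)//B3LYP-D3(BJ)/def2-SVP in the gas phase that comes to 24.2 kcal/mol. Its energy balance is a 2.7 kcal/mol reaction energy in electronic energy between the separate, relaxed molecules of the two sides at B3LYP/6-31G(d)//B3LYP-D3(BJ)/def2-SVP in the gas phase. And the shift? Going from B3LYP-D3(BJ)/def2-SVP to B3LYP/6-31G(d)//B3LYP-D3(BJ)/def2-SVP, in electronic energy in the gas phase, raises the barrier, counted from the reactant at its lowest located minimum, by 1.3 kcal/mol.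

On to another one. You read a barrier in electronic energy above the reactant at its lowest located minimum at PBE0-D3(BJ)/def2-SVP//B3LYP-D3(BJ)/def2-SVP in the gas phase that comes to 25.2 kcal/mol, and for the two sides a 3.4 kcal/mol reaction energy in electronic energy between the separate, relaxed molecules of the two sides at PBE0-D3(BJ)/def2-SVP//B3LYP-D3(BJ)/def2-SVP in the gas phase. Set it beside the geometry's own level: going from B3LYP-D3(BJ)/def2-SVP to PBE0-D3(BJ)/def2-SVP//B3LYP-D3(BJ)/def2-SVP, in electronic energy in the gas phase, raises the barrier, counted from the reactant at its lowest located minimum, by 2.3 kcal/mol.

What about the next one? This one assigns the step a barrier in electronic energy above the reactant at its lowest located minimum at M06-2X/6-31G(d)//B3LYP-D3(BJ)/def2-SVP in the gas phase that comes to 26.8 kcal/mol. The two sides stand apart by a 2.3 kcal/mol reaction energy in electronic energy between the separate, relaxed molecules of the two sides at M06-2X/6-31G(d)//B3LYP-D3(BJ)/def2-SVP in the gas phase. Here, going from B3LYP-D3(BJ)/def2-SVP to M06-2X/6-31G(d)//B3LYP-D3(BJ)/def2-SVP, in electronic energy in the gas phase, raises the barrier, counted from the reactant at its lowest located minimum, by 4.0 kcal/mol.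

One single point remains. The saddle point now lies at a barrier in electronic energy above the reactant at its lowest located minimum at ωB97X-D/6-311+G(d,p)//B3LYP-D3(BJ)/def2-SVP in the gas phase that comes to 26.2 kcal/mol. The step as a whole carries a 2.1 kcal/mol reaction energy in electronic energy between the separate, relaxed molecules of the two sides at ωB97X-D/6-311+G(d,p)//B3LYP-D3(BJ)/def2-SVP in the gas phase. And the shift for this last one? Going from B3LYP-D3(BJ)/def2-SVP to ωB97X-D/6-311+G(d,p)//B3LYP-D3(BJ)/def2-SVP, in electronic energy in the gas phase, raises the barrier, counted from the reactant at its lowest located minimum, by 3.3 kcal/mol.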